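`C[C:2]([CH3:10])=[CH:4][C-:3](C)[N+:9]#[C:8]c1cccc(F)c1`

A phenyl ring bearing one fluorine sits on C8, and C8 is triple-bonded to N9, the atom with the formal positive charge. N9 is joined to C3, which bears a methyl group and the formal negative charge. C3 is bonded to C4, a carbon with one hydrogen, and C4 is double-bonded to C2. C2 carries two methyl groups; one of them is C10, which holds H10. Written out, the step is `C[C:2]([CH3:10])=[CH:4][C-:3](C)[N+:9]#[C:8]c1cccc(F)c1>>C[C:2](=[CH2:10])/[CH:4]=[C:3](C)\[N:9]=[CH:8]\c1cccc(F)c1`.

Throughout, by bond order is meant the Wiberg bond order in the IAO basis, by charge the IAO charge. Comparing the two sides of the drawing, H10-C8 forms and H10-C10 breaks: one bond made and one lost, with H10 passing from the methyl carbon C10 to C8, the carbon bearing the aryl ring. The chain from C10 through C2, C4, C3 and N9 to C8 holds six atoms. Along this chain the drawing changes too: C10-C2 rises to a double bond, C4-C3 rises to a double bond, C2-C4 drops to a single bond, and N9-C8 drops from a triple to a double bond. On the right, C8 has the former H10, the ring and N9 as its neighbours, and the two formal charges of the left-hand side are gone. The step drawn here, read from left to right, is a [1,6] shift of hydrogen from a methyl group, cis to the dipole on the far carbon of the vinyl group, to the nitrile carbon of a C-vinyl nitrile ylide, giving a 2-azatriene.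

The energies of this step come next. Energies are given in electronic energy at B3LYP-D3(BJ)/def2-SVP in the gas phase and a barrier is counted from the minimum at the reactant end of the path, unless something else is named. H10 is the atom to watch, on its way from C10 to C8. In the calculation, 1% of the way along the stretch of the path in which the bonds change, the electronic energy at B3LYP-D3(BJ)/def2-SVP in the gas phase lies 3.6 kcal/mol above the minimum at the reactant end of the path; H10-C8 measures 2.11 Å (bond order 0.05), H10-C10 measures 1.11 Å (0.89).

Where does the transition state lie? The transition state is reached at 63% of the stretch of the path in which the bonds change.

How high is that saddle point? The climb comes out as a barrier of 9.8 kcal/mol above the minimum at the reactant end of the path, in electronic energy at B3LYP-D3(BJ)/def2-SVP in the gas phase. Beside it stands a barrier of 13.9 kcal/mol above the minimum at the reactant end of the path, in electronic energy at ωB97M-V/def2-TZVP//B3LYP-D3(BJ)/def2-SVP in the gas phase.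

How far along in bond order does the transition state stand? At the transition state the two forming and breaking bonds stand, on average, at 43% of their change in bond order; under 40% counts as early and over 60% as late, so it is central; the per cent of the stretch measures something else, the place on the way. The path has a single stage.

H10-C8 and H10-C10 are again the bonds to look at. Then, on the computed path, 96% of the way along the stretch of the path in which the bonds change, the electronic energy at B3LYP-D3(BJ)/def2-SVP in the gas phase lies 5.2 kcal/mol below the minimum at the reactant end of the path; H10-C8 measures 1.10 Å (bond order 0.86), H10-C10 measures 1.96 Å (0.05). From the point at 96% of that stretch the energy has 14.6 kcal/mol yet to fall to the minimum at the product end of the path. The calculation gives a reaction energy that comes to -19.8 kcal/mol between the minima at the two ends of the path, in electronic energy at B3LYP-D3(BJ)/def2-SVP in the gas phase.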